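What could the forecaster see, and what stayed hidden from it? It had the structures, the bonds that change, the level, the medium and the question asked, and it had no number from the calculation. So put yourself in its seat and look at the same drawing, with every energy and every distance still covered.

The step, with its reacting atoms labelled, is this: `CC[C:6]#[N+:5][N-:2]C.C[C:3](C1CC1)=[CH2:7]>>CC[C:6]1=[N:5][N:2](C)[CH2:7][C@@:3]1(C)C1CC1`. The step drawn here, read from left to right, is a 1,3-dipolar cycloaddition of a nitrile imine to an alkene. Partner A is `CC[C:6]#[N+:5][N-:2]C`, which bears N2, N5 and C6, and partner B is `[CH2:7]=[C:3](C)C1CC1`, which bears C3 and C7.

Now read the drawing with me. Partner A has an ethyl group on C6 and a methyl group on N2, with N5 between those two ends. As drawn, C6 and N5 share a triple bond, with the formal positive charge on N5 and the formal negative charge on N2. Partner B has a methyl group and a cyclopropyl ring on C3, and C7 is a bare methylene end. Which bonds must form? C6-C3 and N2-C7. In the product C6-N5 is drawn double and C3-C7 drops to a single bond. The product carries a new five-membered ring. There C3 has four carbon neighbours.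

How high should the climb be? The forecaster reasoned that joining the ethyl-bearing C6 to the fully substituted C3 would cost extra energy. It judged the electronic match to be mediocre. It expected both effects to push the barrier up.

What of the two new bonds at the saddle point? The forecaster expected the bond from N2 to the open methylene carbon C7 to be the more advanced one. It reasoned that the bond to the substituted carbon C3 should lag and stay longer. The forecaster guessed a figure for each length and for the barrier.

And how far along the path should the saddle point lie? The forecaster reasoned that two pi bonds traded for two sigma bonds and a closing ring should make the step strongly exergonic. It concluded that the saddle point should come early.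

Now uncover the numbers. How high is the climb? What follows is free energy (low modes after Grimme, 1 M) at ωB97M-V/def2-TZVP on geometries from B3LYP-D3(BJ)/def2-SVP in the gas phase, with each barrier counted from the complex of the two partners, wherever nothing else is named. One set of structures, the saddle point and the minima on both sides as optimised at B3LYP-D3(BJ)/def2-SVP, gives a barrier in free energy (low modes after Grimme, 1 M) above the complex of the two partners in the gas phase of 11.6 kcal/mol at B3LYP-D3(BJ)/def2-SVP, 14.1 kcal/mol at M06-2X/6-311+G(d,p), 14.8 kcal/mol at ωB97X-D/6-311+G(d,p), 16.0 kcal/mol at ωB97X-D/def2-TZVP and 14.3 kcal/mol at ωB97M-V/def2-TZVP. The blind forecast of 22.0 kcal/mol for the barrier in free energy (low modes after Grimme, 1 M) above the complex of the two partners at ωB97M-V/def2-TZVP//B3LYP-D3(BJ)/def2-SVP in the gas phase turned out 7.7 kcal/mol too high.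

Where does the path finish? It closes with a reaction energy of -58.0 kcal/mol between the minima at the two ends of the path, in free energy (low modes after Grimme, 1 M) at ωB97M-V/def2-TZVP//B3LYP-D3(BJ)/def2-SVP in the gas phase.

Next, go back to the saddle point itself. The optimised structure has a single imaginary frequency of 337i cm-1. The path has a single stage.

Look at the bond between the two carbons. The geometry has C6-C3 at 2.34 Å at the transition state. The forecast of 2.40 Å for C6-C3 turned out 0.06 Å too long, which counts as a hit.

Turn to the bond that reaches from nitrogen to carbon, where the structure has N2-C7 at 2.38 Å. The forecast of 2.15 Å for N2-C7 turned out 0.23 Å too short. Against these two stand C6-C3 at 1.53 Å at the product end of the path and N2-C7 at 1.46 Å.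

What do the frontier orbitals say? The gap from the HOMO of partner A to the LUMO of partner B at B3LYP-D3(BJ)/def2-SVP, 6.1 eV, is smaller than the gap from the HOMO of partner B to the LUMO of partner A at B3LYP-D3(BJ)/def2-SVP, 6.4 eV.

How much charge crosses between the partners? Charges are IAO charges and bond orders are Wiberg bond orders in the IAO basis, at B3LYP-D3(BJ)/def2-SVP. In the calculation, partner A has given up 0.05 e of charge at the transition state, and partner B has taken up 0.05 e of charge at the transition state.

How far have the bonds come? You find C6-C3 with a bond order of 0.24 at the transition state and N2-C7 with a bond order of 0.24. Along the old bonds you read C6-N5 with a bond order of 2.09, C3-C7 with a bond order of 1.63 and N5-N2 with a bond order of 1.42. Put as progress, C6-C3 has made 25% of its change in bond order, and N2-C7 has made 24% of its change in bond order. On average the two forming bonds stand at 24% of their change in bond order. The blind forecast that the transition state would be early holds: the saddle point is early.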